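At the reactant end of the path stand two partners, `O=C1CC/[N+:2](=[CH:5]/c2ccccc2)[N-:1]1` and `[CH2:8]=[O:6]`, and the drawn product is `O=C1CC[N:2]2[C@H:5](c3ccccc3)[O:6][CH2:8][N:1]12`. The cyclic partner holds a five-membered ring of three carbons and two nitrogens. N1 carries the formal negative charge and is bonded to N2 and to the ring's carbonyl carbon. N2 carries the formal positive charge and holds a double bond to C5, which stands outside the ring and bears a phenyl group and one hydrogen. The other partner is formaldehyde, with a double bond between C8 and O6.

As drawn, from left to right, this step is a 1,3-dipolar cycloaddition of an azomethine imine to a carbonyl group.

Two bonds form: C5-O6 and N1-C8. C5-N2 drops to a single bond, and O6-C8 drops to a single bond. Each partner thus offers two reacting ends, N1 and C5 in the azomethine imine, C8 and O6 in formaldehyde. The new ring holds N1, N2, C5, O6 and C8. In the product, O6 stands between C5 and C8, C8 is joined to N1, and C5 keeps its phenyl group and stays joined to N2. Both nitrogens are drawn neutral there. The product has two five-membered rings that share one nitrogen-nitrogen bond. The ring's oxygen-bearing carbon, its two methylene groups and the phenyl group are drawn alike on both sides.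

To follow these atoms along the path, two conventions are needed. Unless something else is named, an energy here is an electronic energy at B3LYP-D3(BJ)/def2-SVP in the gas phase and a barrier is counted from the complex of the two partners. The bond orders are of Wiberg's kind, in the IAO basis and the charges are IAO charges.

How far apart are C5 and O6, and N1 and C8, on the climb, and how high is the energy there? Once 49% of the stretch of the path in which the bonds change lies behind, the electronic energy at B3LYP-D3(BJ)/def2-SVP in the gas phase has come to 13.4 kcal/mol above the complex of the two partners; C5-O6 measures 2.13 Å (bond order 0.23), N1-C8 measures 1.89 Å (0.48).

Where does the transition state lie? The transition state lies at 55% of the stretch of the path in which the bonds change.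

And how far have the two forming bonds come there? The two forming bonds have made 43% of their change in bond order at the transition state, on average: by that measure (under 40% early, over 60% late) it is central; where it lies on the way, in per cent of the stretch, is another measure.

How high is the transition state? For this climb the calculation gives a 13.9 kcal/mol barrier at B3LYP-D3(BJ)/def2-SVP in the gas phase, in electronic energy, above the complex of the two partners. Beside it the calculation places a 12.2 kcal/mol barrier at ωB97M-V/def2-TZVP//B3LYP-D3(BJ)/def2-SVP in the gas phase, in electronic energy, above the complex of the two partners. The path runs in one stage.

What do C5-O6 and N1-C8 look like beyond the transition state? Once 77% of the stretch of the path in which the bonds change lies behind, the electronic energy at B3LYP-D3(BJ)/def2-SVP in the gas phase has come to 7.5 kcal/mol above the complex of the two partners; C5-O6 measures 1.80 Å (bond order 0.60), N1-C8 measures 1.61 Å (0.81). At 77% of that stretch the path is not yet at its end: the energy there lies 19.9 kcal/mol above the minimum at the product end of the path. Over the whole step the calculation finds a -12.4 kcal/mol reaction energy at B3LYP-D3(BJ)/def2-SVP in the gas phase, in electronic energy, between the minima at the two ends of the path. This step's reaction energy is better taken from ωB97M-V/def2-TZVP, which on the same geometries gives -20.6 kcal/mol.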